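Question: how high is the barrier of the cycloaddition of `Br[c:6]1[cH:1][cH:2]o[cH:7]1` with `N#C/[CH:9]=[CH:3]/Cl`, and how does the number depend on the level at which the energy is evaluated?

Answer. The bonds change within a ring of six reacting atoms at the exo saddle point: C2, C1, C6 and C7 of the bromofuran, and C9 and C3 of the alkene. In labelled form the step is `Br[c:6]1[cH:1][cH:2]o[cH:7]1.N#C/[CH:9]=[CH:3]/Cl>>N#C[C@@H:9]1[C@@H:7]2O[C@@H:2]([CH:1]=[C:6]2Br)[C@H:3]1Cl`. The furan carries its bromine on C6, and its two carbons next to the ring oxygen are C2 and C7. The alkene carries the cyano group on C9 and the chlorine on C3. Two bonds form: C2-C3 is a new bond, and C7-C9 is a new bond. Within the furan, C2-C1 drops to a single bond and C6-C7 drops to a single bond, while C1-C6 rises to a double bond. In the alkene, C3-C9 drops to a single bond. The product `N#C[C@H:9]1[C@H:3](Cl)[C@@H:2]2[CH:1]=[C:6](Br)[C@H:7]1O2` is a bicycle in which the oxygen bridges C2 and C7.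

The saddle point and the minima on both sides were optimised at B3LYP-D3(BJ)/def2-SVP in the gas phase; every other level enters as a single point on those structures. What remains open are two questions. How high is the barrier at the level of the geometry? What do the other two levels give for the same saddle point?

As a convention for the energies, barriers are counted from the separated molecules; unless something else is named they are given in electronic energy, in the gas phase, at B3LYP-D3(BJ)/def2-SVP.

For the barriers, keeping the structures of the saddle point and of the minima on both sides as B3LYP-D3(BJ)/def2-SVP gave them, the barrier in electronic energy above the separated molecules in the gas phase is 16.8 kcal/mol at B3LYP-D3(BJ)/def2-SVP, 15.8 kcal/mol at B3LYP-D3(BJ)/6-31G(d) and 19.9 kcal/mol at ωB97M-V/def2-TZVP.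

The reaction energies form a separate matter. At the level of the geometry the computed value is a reaction energy of -11.1 kcal/mol in electronic energy between the separate, relaxed molecules of the two sides at B3LYP-D3(BJ)/def2-SVP in the gas phase. The single point with the second basis set yields a reaction energy of -13.6 kcal/mol in electronic energy between the separate, relaxed molecules of the two sides at B3LYP-D3(BJ)/6-31G(d)//B3LYP-D3(BJ)/def2-SVP in the gas phase. The third level yields a reaction energy of -16.2 kcal/mol in electronic energy between the separate, relaxed molecules of the two sides at ωB97M-V/def2-TZVP//B3LYP-D3(BJ)/def2-SVP in the gas phase.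

As for the shift against the level of the geometry, going from B3LYP-D3(BJ)/def2-SVP to ωB97M-V/def2-TZVP//B3LYP-D3(BJ)/def2-SVP, in electronic energy in the gas phase, raises the barrier, counted from the separated molecules, by 3.1 kcal/mol.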